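`[cH:5]1[cH:3][n:11][n:7][cH:1][n:10]1.COC(=O)[C:4](SC)=[CH2:9]`

Two bonds have to be made, C3-C9 and C1-C4, and in the drawing none has to break outright: `[cH:5]1[cH:3][n:11][n:7][cH:1][n:10]1.COC(=O)[C:4](SC)=[CH2:9]>>COC(=O)[C@@:4]1(SC)[C@@H:1]2[N:7]=[N:11][C@@H:3]([CH:5]=[N:10]2)[CH2:9]1`. The step drawn here, read from left to right, is a Diels-Alder reaction of an azine with an alkene or allene.

Reading the partners. The azine `[cH:5]1[cH:3][n:11][n:7][cH:1][n:10]1` is a six-membered ring. Going round it, the atoms run C5, C3, N11, N7, C1, N10, so N7 and N11 are neighbours and N10 stands alone between C1 and C5. C1, C3 and C5 each carry one hydrogen. C1 and C3 are separated by two atoms on either way round the ring. The alkene `[CH2:9]=[C:4](SC)C(=O)OC` has the double bond C9-C4: C9 is a methylene end, and C4 carries the ester group and the methylthio group. So C9 goes onto C3, and C4 goes onto C1.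

Now the drawn product. C1 and C3 are bridgeheads, held by three bridges of two atoms each: N7 and N11, N10 and C5, C4 and C9. C9-C4 drops to a single bond. N11-N7 rises to a double bond, and so does C5-N10. The ring bonds C3-N11, N7-C1, C5-C3 and C1-N10 drop to single bonds. The ester group and the methylthio group both stay on C4.

Unless the sentence names something else, read every energy as electronic energy at B3LYP-D3(BJ)/def2-SVP in the gas phase and every barrier as measured from the complex of the two partners. Bond orders are Wiberg bond orders in the IAO basis.

The pairs to watch are C3 with C9 and C1 with C4: 4% into the stretch of the path in which the bonds change, the electronic energy at B3LYP-D3(BJ)/def2-SVP in the gas phase stands at 12.1 kcal/mol above the complex of the two partners; C3-C9 is 2.49 Å long (bond order 0.08), C1-C4 is 2.74 Å long (0.04). How high is the barrier of the step? The calculation puts it at a 26.3 kcal/mol barrier in electronic energy above the complex of the two partners at B3LYP-D3(BJ)/def2-SVP in the gas phase, and beside that stands a 29.0 kcal/mol barrier in electronic energy above the complex of the two partners at ωB97M-V/def2-TZVP//B3LYP-D3(BJ)/def2-SVP in the gas phase. Where does the transition state lie? 46% of the stretch of the path in which the bonds change lies before the transition state. Judged by how far the bond changes have come at the transition state, 41% on average (under 40% early, over 60% late), the transition state is central; the per cent of the stretch says where it lies on the way, which is another measure. Its shape is s-cis: the oxygen of the non-reacting carbonyl group on C4 stands on the same side of its bond to C4 as the double bond C9-C4.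

Back to C3 with C9 and C1 with C4: 46% into the stretch of the path in which the bonds change, the electronic energy at B3LYP-D3(BJ)/def2-SVP in the gas phase stands at 26.3 kcal/mol above the complex of the two partners; C3-C9 is 1.94 Å long (bond order 0.52), C1-C4 is 2.39 Å long (0.25). The path goes on beyond the point at 46% of that stretch: the energy there is still 26.4 kcal/mol above the minimum at the product end of the path. Next comes a -0.1 kcal/mol reaction energy in electronic energy between the minima at the two ends of the path at B3LYP-D3(BJ)/def2-SVP in the gas phase.

Do C3-C9 and C1-C4 change together or one after the other? Along the path C3-C9 changes before C1-C4. C3-C9 has made half of its change by 44% of the stretch of the path in which the bonds change, and C1-C4 has made half of its change by 67% of that stretch. The path has a single stage. For steps of this kind the more reliable ωB97M-V/def2-TZVP puts the reaction energy about 6 kcal/mol lower than B3LYP-D3(BJ)/def2-SVP does, which would make it about -6 kcal/mol for this step.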